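Of the two alkyne carbons in `[CH:6]#[C:9]Cc1ccccn1`, C9 carries a methylene group, which is joined to a pyridine ring at the carbon next to the ring nitrogen, and C6 carries one hydrogen. In `[N-:7]=[N+:5]=[O:8]` a chain of three atoms runs from N7, with a formal negative charge, through N5, with a formal positive charge, to O8. The step as drawn is `[N-:7]=[N+:5]=[O:8].c1ccc(C[C:9]#[CH:6])nc1>>c1ccc(C[c:9]2[o:8][n:5][n:7][cH:6]2)nc1`. The step drawn here, read from left to right, is a 1,3-dipolar cycloaddition of nitrous oxide to an alkyne. Two bonds form: O8-C9 joins the oxygen end of the chain to the carbon bearing the methylene group, and N7-C6 joins the nitrogen end to the carbon bearing hydrogen. The product `c1ccc(C[c:9]2[cH:6][n:7][n:5][o:8]2)nc1` carries no formal charge. It holds a five-membered ring in which O8, N5, N7, C6 and C9 stand in that order. O8-N5, N5-N7 and C9-C6, drawn as two double bonds and a triple bond in the reactants, are ring bonds of the product. The zero of every barrier is the separated molecules; the structures are the gas-phase ones throughout, and a solvent model is laid on them in single-point calculations; the barriers told here are electronic energies, all at B3LYP-D3(BJ)/def2-SVP. For this step a barrier of 24.7 kcal/mol in a conductor-like polarizable continuum model of acetonitrile stands beside one of 23.5 kcal/mol in the SMD (solvation model based on density) continuum model of acetonitrile; that makes a shift of -1.2 kcal/mol. Looking at all 99 counted steps of this class, this change of model moves the barrier by -1.1 kcal/mol in the median; -1.2 kcal/mol to -0.7 kcal/mol covers eight of ten steps; this step, itself counted, lies at the lower edge of that span. Turning to a further step of this class, to get the barrier in the SMD model of acetonitrile, take 1.1 kcal/mol off the one in the conductor-like model of acetonitrile, plus or minus 0.4 kcal/mol, the farthest that the span runs from its median; such a margin leaves each model's own error aside. This step's barrier by the rule is 24.7 kcal/mol less 1.1 kcal/mol, which is 23.6 kcal/mol; the calculation in the SMD model of acetonitrile gives 23.5 kcal/mol, a distance of 0.1 kcal/mol, inside the margin; without the 1.1 kcal/mol of the rule the gap is 1.2 kcal/mol.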